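What is the barrier of the step `C=C/[C:1](c1cccc(Cl)c1)=[CH:5]\[CH:9]=[CH:2]/[CH3:3]>>C=C[C@H:1](c1cccc(Cl)c1)/[CH:5]=[CH:9]\[CH:2]=[CH2:3]` at two levels of theory, and what does it say for a next step of its class?

In the reactant `C=C/[C:1](=[CH:5]\[CH:9]=[CH:2]/[CH3:3])c1cccc(Cl)c1`, C1 carries a vinyl group and a meta-chlorophenyl group and bears no hydrogen, while C3, at the other end of the chain, is a methyl carbon with H3 as one of its three hydrogens. The step drawn here, read from left to right, is a [1,5]-sigmatropic hydrogen shift.

Between these two sites runs a chain of five carbons in the order C1, C5, C9, C2, C3, and each of C5, C9 and C2 bears one hydrogen and no further group. The reactant is a conjugated triene: the vinyl group stands on C1, C1 is double-bonded to C5, C5 is single-bonded to C9, C9 is double-bonded to C2, and C2 is single-bonded to C3. Across the C9-C2 double bond, C5 and C3 are drawn cis; across the C1-C5 double bond, the vinyl group and C9 are drawn cis. One bond forms and one breaks: H3-C1 forms and H3-C3 breaks. Along the chain, C3-C2 rises to a double bond, C9-C5 rises to a double bond, C2-C9 drops to a single bond, and C5-C1 drops to a single bond. In the product `[CH2:3]=[CH:2]/[CH:9]=[CH:5]\[C@H:1](C=C)c1cccc(Cl)c1`, C1 is a stereocentre bearing the former H3, the vinyl group, the meta-chlorophenyl group and C5, and C3 is a methylene end. The new C9-C5 double bond is drawn with C1 and C2 cis.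

Geometries from B3LYP-D3(BJ)/def2-SVP; on them electronic energies in the gas phase, barriers from the reactant at its lowest located minimum. From M06-2X/def2-TZVP to ωB97M-V/def2-TZVP this step's barrier goes from 43.0 kcal/mol to 42.4 kcal/mol: by -0.6 kcal/mol. The 502 steps of its class computed alike show +0.2 kcal/mol in the median for that change, eight of ten between -0.4 kcal/mol and +1.0 kcal/mol: this step lies under the lower end of that span. The class's median move, +0.2 kcal/mol, is small: what counts on a next step of this class computed alike is the allowance: the barrier at M06-2X/def2-TZVP with the median added came within 0.8 kcal/mol of the barrier at ωB97M-V/def2-TZVP in eight of ten or more of these steps. Tried on this step: 43.2 kcal/mol expected, 42.4 kcal/mol found at ωB97M-V/def2-TZVP: off by 0.8 kcal/mol, inside the allowance.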